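On seeing `c12[nH]c3ccccc3c2CCC[N:9]([C@@]12c1c(ccc(Cl)c1)NC2=O)CCC[CH2:8][Br:3]>>C1[N+:9]2([C@]3(C(Nc4ccc(Cl)cc34)=O)c3[nH]c4c(cccc4)c3CC1)[CH2:8]CCC2.[Br-:3]`, the forecaster thought of the lone pair on N9 reaching C8 at the end of its own chain.

The reaction is a cyclisation in which an amine drives out bromide from its own chain.

In the reactant N9 bears three carbon substituents, one of them the spiro carbon, and Br3 is bonded to C8. N9-C8 forms and C8-Br3 breaks. In the product N9 bears four carbons and a formal positive charge, and bromide stands as a separate ion. The new ring has five members.

How high should the barrier be? The forecaster reasoned that a neutral molecule would have to develop into an ion pair in the gas phase. It judged this charge separation to be the main cost. The forecaster argued that the tether would hold N9 close to C8, and that five-membered ring closure should allow a nearly collinear approach at the carbon. Against this, the forecaster reasoned that the ring around N9 and the quaternary spiro carbon beside it would hinder the attack. It expected the electron-withdrawing oxindole unit to weaken N9 slightly as a nucleophile.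

How long should the two changing bonds be at the saddle point? The forecaster expected the charge separation to demand a strongly stretched C8-Br3 bond there. The forecaster reasoned that N9-C8 should remain clearly longer than its final length, and that the ring constraint would keep it from being much shorter.

Now the calculation. The origin of both energies and geometries is OrbMol v2, which is a neural network potential. The scale is gas-phase electronic energy, from the minimum at the start of the path.

What does the overall step cost? The calculation finds a reaction energy of 7.5 kcal/mol between the path's two minima, the products staying together as an ion pair.

And how high is the transition state? The ring closure carries a 29.5 kcal/mol barrier. The blind forecast of 22.0 kcal/mol for the barrier turned out 7.5 kcal/mol too low. A single initial conformer lies behind the barrier.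

Next comes the bond that breaks. The reactant shows a C8-Br3 distance of 1.95 Å in the path's first minimum. The saddle point has C8-Br3 measuring 2.55 Å at the saddle. The guess of 2.52 Å for C8-Br3 turned out 0.03 Å too short.

How much bonding do the two changing bonds carry at the saddle point? GFN2-xTB yielded the Wiberg bond orders. The calculation reports C8-Br3 with a bond order of 0.50 in the transition state and N9-C8 with a bond order of 0.37.

The remaining question concerns the bond that forms. The product shows N9-C8 of length 1.54 Å at the product end of the path. The optimised saddle point shows N9-C8 of length 1.99 Å in the transition structure. The forecast of 2.05 Å for N9-C8 turned out 0.06 Å too long. The potential mimics ωB97M-V in def2-TZVPD. The uphill reaction energy belongs to the gas phase. A polar solvent stabilises the ammonium and bromide ions, and there such a ring closure runs downhill.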